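`O=[c:5]1[o:7][c:6](-c2ccc(Cl)cc2)[n:8][s:1]1>>O=[C:5]=[O:7].Clc1ccc([C:6]#[N+:8][S-:1])cc1`

`O=[c:5]1[o:7][c:6](-c2ncco2)[n:8][s:1]1>>O=[C:5]=[O:7].c1coc([C:6]#[N+:8][S-:1])n1`

Read from left to right, both reactions drawn here are of one class: each is a loss of carbon dioxide from a 1,3,4-oxathiazol-2-one to a nitrile sulfide.

Single change between the two structures: the 4-chlorophenyl member has a 4-chlorophenyl ring on C6, and the oxazol-2-yl member has an oxazol-2-yl ring on that atom, joined through the carbon between the oxazole's oxygen and nitrogen. Everything else in the drawings is shared. Each reactant is a five-membered heterocycle holding one sulfur, one oxygen, one nitrogen and two carbons. Walking round the ring: S1, then C5, which carries the exocyclic carbonyl oxygen, then O7, then C6, then N8, and back to S1. Bond changes, the same for both members: C6-O7 breaks and S1-C5 breaks, which opens the ring and releases C5 and O7 as one fragment. No bond forms between atoms that start apart. C5-O7 rises to a double bond. C6-N8 rises to a triple bond. Note for later: the changed group sits directly on a reacting atom, as C6 is one end of a breaking bond. The group keeps its own bond to C6. Products: carbon dioxide, the same molecule in both, built from C5, O7 and the carbonyl oxygen; and a nitrile sulfide, an open chain running from the group through C6 and N8 to S1, with a formal plus on N8 and a formal minus on S1.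

Both members' barriers are counted from the reactant at its lowest located minimum; the energies in both media rest on the geometries optimised in the gas phase; two barriers that lie 1.0 kcal/mol or less apart count as too close to call; the kind of energy and the level stay the same throughout: electronic energy, at B3LYP-D3(BJ)/def2-SVP.

In the gas phase one finds a barrier of 34.2 kcal/mol for the 4-chlorophenyl member and of 37.2 kcal/mol for the oxazol-2-yl member; the 4-chlorophenyl member's is the lower by 3.0 kcal/mol.

For the 4-chlorophenyl member the barrier in a conductor-like polarizable continuum model of acetonitrile is 33.1 kcal/mol, for the oxazol-2-yl member it is 37.5 kcal/mol; the 4-chlorophenyl member's is the lower by 4.4 kcal/mol.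

Going from the gas phase to the conductor-like model of acetonitrile, the barrier of the 4-chlorophenyl member moves by -1.1 kcal/mol, that of the oxazol-2-yl member by +0.3 kcal/mol; the gap, the oxazol-2-yl member's barrier less the 4-chlorophenyl member's, goes from +3.0 kcal/mol to +4.4 kcal/mol: a move of 1.4 kcal/mol.

For the 189 pairs counted in this class, which 157 reactions make up, barriers move by 1.1 kcal/mol in the median, gaps by 0.5 kcal/mol, each taken without its sign; in eight of ten pairs the gap moves by 1.3 kcal/mol at most; among the 73 pairs with a called gap in the gas phase the order is the same in the conductor-like model of acetonitrile for 51, the other way round for none and too close to call for 22; this pair is one of those counted.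

Where a further pair of the class comes in, carry the gap over from the gas phase to the conductor-like model of acetonitrile unchanged and allow 1.3 kcal/mol, which covers eight cases of ten; a barrier by itself moves by 1.1 kcal/mol in the median, at least twice as far as a gap (0.5 kcal/mol); these numbers leave aside how near the continuum model comes to the truth.

Worked on this pair: a move of 1.4 kcal/mol, beyond the allowance of 1.3 kcal/mol; the pair's order holds: the 4-chlorophenyl member has the lower barrier in the gas phase and in the conductor-like model of acetonitrile.

How often such an estimate holds was counted on some computed cases of the class; for further cases it may hold less often.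

Outside that comparison, on the same geometries, the more reliable ωB97M-V/def2-TZVP gives gas-phase barriers of 42.0 kcal/mol for the 4-chlorophenyl member and 45.7 kcal/mol for the oxazol-2-yl member.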